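What happens, bond by bond and in energy, along the path of `Cc1ccc(/[CH:4]=[S+:7]/[O-:6])cc1.FC(F)(F)[C:8]#[CH:9]>>Cc1ccc([C@@H:4]2[S:7][O:6][C:8](C(F)(F)F)=[CH:9]2)cc1`, and where does the transition state lie?

Start from the left-hand side as drawn. C4 carries one hydrogen and a benzene ring with a methyl group in the para position, and it is joined by a double bond to S7. S7 bears the formal positive charge and is bonded to O6, which bears the formal negative charge and carries no further group. The three atoms C4, S7 and O6 are therefore the chain that reacts, with the aryl ring on its carbon end. In the partner `[CH:9]#[C:8]C(F)(F)F`, a terminal alkyne, C8 carries the trifluoromethyl group, C9 carries one hydrogen, and the two are joined by a triple bond.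

On the right-hand side, `Cc1ccc([C@H:4]2[CH:9]=[C:8](C(F)(F)F)[O:6][S:7]2)cc1` is a ring of five atoms, C4, S7, O6, C8 and C9, with no formal charges left. Two bonds form. C4-C9 joins the carbon end of the chain to the alkyne carbon that bears hydrogen, and O6-C8 joins the oxygen end to the alkyne carbon that bears the trifluoromethyl group. The aryl ring thus sits on one atom of the first new bond, and the trifluoromethyl group sits on one atom of the second. C4-S7 drops to a single bond. C9-C8 is drawn as a triple bond in the alkyne and as a double bond in the ring. S7-O6 is drawn as a single bond on both sides.

The step drawn here, read from left to right, is a 1,3-dipolar cycloaddition of a sulfine (a thiocarbonyl oxide) to an alkyne.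

Two conventions apply from here on. By bond order is meant the Wiberg bond order in the IAO basis. What follows is electronic energy at B3LYP-D3(BJ)/def2-SVP in the gas phase wherever nothing else is named, with each barrier counted from the complex of the two partners.

Where does the transition state lie along the path?

The transition state comes at 39% of the stretch of the path in which the bonds change. For the bonds themselves, judged by how far the bond changes have come at the transition state, 29% on average (under 40% early, over 60% late), the transition state is early; the per cent of the stretch says where it lies on the way, which is another measure.

How high is this transition state?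

The climb to it comes to a 12.9 kcal/mol barrier in electronic energy above the complex of the two partners at B3LYP-D3(BJ)/def2-SVP in the gas phase. Beside it stands a 19.5 kcal/mol barrier in electronic energy above the complex of the two partners at ωB97M-V/def2-TZVP//B3LYP-D3(BJ)/def2-SVP in the gas phase.

What lengths and bond orders do C4-C9 and O6-C8 have once the stretch is past its middle?

At 51% of the stretch of the path in which the bonds change the electronic energy at B3LYP-D3(BJ)/def2-SVP in the gas phase is 10.2 kcal/mol above the complex of the two partners, with C4-C9 at 2.12 Å (bond order 0.50), O6-C8 at 1.95 Å (0.48).

Which lengths and bond orders do C4-C9 and O6-C8 reach near the close of the stretch?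

At 98% of that stretch the energy is -39.7 kcal/mol, with C4-C9 at 1.63 Å (bond order 0.96), O6-C8 at 1.40 Å (1.01).

The point at 98% of that stretch is not the path's end: its energy stands 20.8 kcal/mol above the minimum at the product end of the path. The calculation gives a reaction energy in electronic energy between the minima at the two ends of the path at B3LYP-D3(BJ)/def2-SVP in the gas phase that comes to -60.5 kcal/mol. The def2-SVP basis is too small for the bonds of oxidised sulfur. This step's reaction energy is better taken from ωB97M-V/def2-TZVP, which on the same geometries gives -53.1 kcal/mol.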